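Notes to self, starting at the atoms that react. In `C[Se@:5](=[O:4])[CH2:7][CH2:1]C(=O)C(F)(F)F` the selenium Se5 bears a methyl group, the oxygen O4 and the methylene carbon C7, and it is drawn with a defined configuration. C7 has two hydrogens and links Se5 to C1. C1 is another methylene carbon: one of its hydrogens is called H1 here, and its remaining neighbour is a ketone carbonyl carbon. That carbonyl carbon bears a trifluoromethyl group, which closes the chain. The methyl group on selenium, the carbonyl group and the trifluoromethyl group carry no labels, and no bond to them changes as drawn.

The whole step as drawn: `C[Se@:5](=[O:4])[CH2:7][CH2:1]C(=O)C(F)(F)F>>C[Se:5][OH:4].O=C(C(F)(F)F)[CH:1]=[CH2:7]`. The step drawn here, read from left to right, is a selenoxide syn elimination.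

One molecule gives two. H1-C1 breaks and H1-O4 forms, which places H1 on the oxygen that selenium already holds. C7-Se5 breaks in the same step, and this separates the selenium fragment from the carbon chain. Se5-O4 drops to a single bond. C1-C7 rises to a double bond. At the saddle point the reacting atoms form a ring of five atoms, running O4, Se5, C7, C1, H1 and back to O4, and the ketone carbonyl group is s-trans to the forming C1-C7 double bond.

New in the products: the selenium fragment `C[Se:5][OH:4]`, where O4 now carries the former H1, and the vinyl ketone `[CH2:7]=[CH:1]C(=O)C(F)(F)F`, where C7 is a terminal methylene and C1 bears one hydrogen and the carbonyl carbon.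

Counted from the reactant at its lowest located minimum: electronic energies, gas phase, geometries from B3LYP-D3(BJ)/def2-SVP throughout. This step's barrier is 14.5 kcal/mol at B3LYP-D3(BJ)/def2-SVP and 15.6 kcal/mol at B3LYP-D3(BJ)/def2-TZVP: it moves by +1.1 kcal/mol. That move has a median of +2.6 kcal/mol in its class (57 steps computed alike) and runs from +1.7 kcal/mol to +3.2 kcal/mol in eight of ten: this step lies under the lower end of that span. Add the class's median to a barrier at B3LYP-D3(BJ)/def2-SVP: in eight of ten or more of these steps the sum lay within 0.9 kcal/mol of the barrier at B3LYP-D3(BJ)/def2-TZVP; on a next step of the class allow for as much. For this step the sum is 17.1 kcal/mol and the barrier at B3LYP-D3(BJ)/def2-TZVP 15.6 kcal/mol: 1.5 kcal/mol apart, outside the allowance; taken as it is, the barrier at B3LYP-D3(BJ)/def2-SVP misses that at B3LYP-D3(BJ)/def2-TZVP by 1.1 kcal/mol; this step is one of the 57 steps counted.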